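In the reaction as drawn, `CC(C)(C)O/[CH:8]=[CH:9]/[CH2:1][N:2]=[N+:3]=[N-:7]>>CC(C)(C)O[C@H:8]([CH:9]=[CH2:1])[N:7]=[N+:3]=[N-:2]`, a tert-butoxy group sits on C8, at one end of the carbon-carbon double bond, and an azide group sits on C1, the methylene carbon next to C9.

The step drawn here, read from left to right, is a [3,3]-sigmatropic shift of an allylic azide (Winstein rearrangement).

The reactant is an open-chain ether whose C8-C9 double bond is drawn trans. Its azide group is held to C1 through N2, with N3 as the middle nitrogen and N7 as the free end. The product is an isomer of the reactant, with the same atoms joined in a new order. Its new bond is N7-C8, so the nitrogen that stands free in the reactant is the one joined to carbon in the product. N2-C1 breaks, and N2 becomes the free end of the azide group. C9-C8 drops to a single bond and C1-C9 rises to a double bond, which leaves C9 and C1 as a vinyl group with C1 as its methylene end. The tert-butoxy oxygen and the azide group share one carbon in the product, C8. That carbon is a stereocentre, and the product is drawn as one of its two mirror forms.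

Both reaction energies are differences between the reactant and the product, each at its lowest located minimum, product side less reactant side; geometries, harmonic frequencies and energies are all computed at B3LYP-D3(BJ)/def2-SVP in the gas phase; throughout this class one molecule becomes another. In electronic energy the reaction energy is 1.6 kcal/mol, with zero-point energy 1.4 kcal/mol: this step's correction comes to -0.2 kcal/mol. The correction is a change in zero-point energy, the energy that every vibration keeps even at absolute zero: no molecule is gained or lost here, so the correction reflects stiffer or softer vibrations, not more or fewer of them. Leaving the class aside and counting all 14,077 computed steps in which one molecule becomes another, none larger than 26 non-hydrogen atoms, 0.0 kcal/mol is the median correction, and from -0.9 kcal/mol to +1.8 kcal/mol lie four in five; without a class to go by, the estimate is the electronic reaction energy itself, give or take 1.8 kcal/mol. In this class by itself 108 steps are counted: a median correction of -0.5 kcal/mol, with four in five from -0.9 kcal/mol to -0.3 kcal/mol; this step lies over that range. On a further step of the class the estimate of the reaction energy with zero-point energy is its electronic reaction energy less 0.5 kcal/mol, give or take 0.4 kcal/mol (how far that range reaches from its median); the margins told here describe the correction's spread, not the reaction energy's accuracy. On this step the coarser rule adds nothing: 1.6 kcal/mol against 1.4 kcal/mol computed, 0.2 kcal/mol apart, inside the coarser rule's margin of 1.8 kcal/mol. By the class's median, 1.6 kcal/mol less 0.5 kcal/mol, the estimate for this step is 1.1 kcal/mol: a gap of 0.3 kcal/mol to the computed 1.4 kcal/mol, inside the class's margin of 0.4 kcal/mol; on this step the rule by the count of molecules is the closer of the two; a step beyond the end of the class's range that lies nearer the median can still lie inside the class's margin, which is that range's longer side.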